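Let us take this case from the forecaster's chair. What did the forecaster have? The two drawn structures, the list of changing bonds, the level and the medium. What did it lack? Every number of the calculation.

Look at the reactant yourself, `C[CH:6](N)[CH:7]1[NH:2][C:9]1=O`. A ring of three atoms holds C7, N2 and C9, and C9 bears the carbonyl oxygen. C7 also bears C6, the carbon that carries a methyl group and an amino group. Now look at the product, `[H]/[N:2]=[CH:7]\[C:9](=O)[CH:6](C)N`. The ring is gone. C6-C7 breaks, C9-N2 breaks, and C6-C9 forms, so C6 with its two groups sits on the carbonyl carbon. C7-N2 rises to a double bond. The four reacting atoms make a ring of four at the transition state.

How did the forecaster reason from there? The forecaster pictured a bridged arrangement with C6 sitting between C7 and C9. It expected C6-C9 to be partly made there and C9-N2 to be stretched but not gone. The forecaster argued that C6 would take on some positive character, and that its amino and methyl groups would ease that cost. The forecaster thought that N2 would turn its lone pair toward C7 and so assist the cleavage of C9-N2. On the barrier, the forecaster reasoned that three bonds changing at once would make the step costly, but not extremely so. The forecaster judged that opening the small ring would put the product well below the reactant. As to the look of the saddle point, it should be central, in the forecaster's view.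

Now to the calculation, geometry first. The saddle point shows C6-C7 at 2.19 Å and C9-N2 at 2.38 Å and C6-C9 at 2.44 Å at the transition state. How much bonding remains at those distances? A word on the measure: charges are IAO charges and bond orders are Wiberg bond orders in the IAO basis, at B3LYP-D3(BJ)/def2-SVP on the data set's geometries. The calculation gives C6-C7 with a bond order of 0.25 at the transition state, and C6-C9 with a bond order of 0.22. On the two breaking bonds: the bond order of C6-C7 at the transition state, 0.25, and that of C9-N2, 0.25, are about the same. Beside them stands C7-N2 with a bond order of 1.45 at the transition state. On how far each has come: C6-C7 stands at 74% of its change in bond order, and C9-N2 stands at 82% of its change in bond order. For the new bond, C6-C9 stands at 23% of its change in bond order. Over the set, the three forming and breaking bonds have made 60% of their change in bond order on average. Where does the charge sit? The calculation gives a charge of 0.02 e on C6 and a charge of -0.60 e on N2.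

Now you need energies, and with them a convention: the level is B3LYP-D3/TZVP in the gas phase and the energies are given in electronic energy, unless something else is named; a barrier is counted from the reactant as the data set optimised it on its own. The RGD1 data set reports no path followed from this saddle point at a DFT level; it assigned the saddle point to this reaction with a trained classifier; the energies, at B3LYP-D3/TZVP, are the set's own, and the bond orders and charges are ours, at B3LYP-D3(BJ)/def2-SVP on the set's geometries. The data set lists this step in the opposite direction: the side told here as the reactant is the one that it lists as the product, and the barrier told here is counted from the data set's own energies of the saddle point and of that side.

How high is the climb? The calculation gives a barrier in electronic energy at B3LYP-D3/TZVP in the gas phase (above the reactant as the data set optimised it on its own) that comes to 44.0 kcal/mol. Between the two sides it gives a -18.2 kcal/mol reaction energy in electronic energy at B3LYP-D3/TZVP in the gas phase (between the molecules of the two sides, each as the data set optimised it on its own). For the way back it gives a reverse barrier of 62.2 kcal/mol in electronic energy at B3LYP-D3/TZVP in the gas phase (above the product as the data set optimised it on its own).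

That leaves the verdicts, item by item. On the barrier: the blind forecast of 32.0 kcal/mol for the barrier in electronic energy at B3LYP-D3/TZVP in the gas phase (above the reactant as the data set optimised it on its own) lies 12.0 kcal/mol under the calculated value. On the ring bond that opens: the blind forecast of 1.85 Å for C9-N2 at the transition state is 0.53 Å shorter than the calculated value. On the new carbon-carbon bond: the forecast of 2.05 Å for C6-C9 is 0.39 Å shorter than the calculated value. On the look of the saddle point: the blind forecast that the transition state would be central holds: this is a central transition state.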